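Could you take me through this step, bond by bond, and tell me what to make of its barrier?

Start with the groups on the reacting atoms, as they stand in `C/[N:7]=[N+:2](\C)[N-:3]C(=O)C(F)(F)F.C[C:5](C)=[CH2:1]>>C[N:7]1[N:2](C)[N:3](C(=O)C(F)(F)F)[C:5](C)(C)[CH2:1]1`. As drawn, from left to right, this step is a 1,3-dipolar cycloaddition of an azimine to an alkene.

In the azimine `C/[N:7]=[N+:2](\C)[N-:3]C(=O)C(F)(F)F` three nitrogens form a chain: N7, N2 and N3. N7 carries a methyl group and is drawn with a double bond to N2. N2, the central nitrogen, carries another methyl group and the formal positive charge. N3, at the other end of the chain, carries the formal negative charge and a trifluoroacetyl group: the carbonyl carbon of that group is bonded directly to N3, and it bears the trifluoromethyl group. The two ends of the chain therefore differ, with a methyl group on one and an acyl group on the other.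

The alkene `C[C:5](C)=[CH2:1]` has its double bond between C1 and C5. C1 is a methylene end with two hydrogens. C5 carries two methyl groups and no hydrogen.

Two bonds form: N7-C1 and N3-C5. The methylene end of the alkene is thus joined to the methyl-bearing end of the chain, and the carbon with two methyl groups is joined to the nitrogen with the acyl group. C1-C5 drops to a single bond, and N7-N2 drops to a single bond.

The product `C[N:7]1[N:2](C)[N:3](C(=O)C(F)(F)F)[C:5](C)(C)[CH2:1]1` holds a five-membered ring of three nitrogens and two carbons, closed by the two new bonds, and it is drawn with no formal charges.

Geometries from B3LYP-D3(BJ)/def2-SVP; on them electronic energies in the gas phase, barriers from the separated molecules. The barrier of this step: 7.0 kcal/mol at B3LYP-D3(BJ)/def2-SVP; 14.7 kcal/mol at ωB97M-V/def2-TZVP; the move, +7.7 kcal/mol. Eight of ten of the 162 steps of its class computed alike show a move between +5.4 kcal/mol and +9.4 kcal/mol, with a median of +7.6 kcal/mol: this step lies inside that span. In eight of ten or more of these steps the class's median, added to the barrier at B3LYP-D3(BJ)/def2-SVP, gave the barrier at ωB97M-V/def2-TZVP to within 2.2 kcal/mol: on a next step of the class computed alike allow for that much. For this step too the sum came within the allowance: 14.6 kcal/mol, 0.1 kcal/mol from its barrier at ωB97M-V/def2-TZVP; without the median added the miss is 7.7 kcal/mol; this step is itself among the 162 steps counted.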